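The bonds to be made and broken can be read from the labels of this step: `COC(=O)[C:7]1(C(=O)OC)[CH2:5][N:3]1c1ccccc1Cl>>COC(=O)[C-:7](C(=O)OC)[N+:3](c1ccccc1Cl)=[CH2:5]`. One bond breaks, C7-C5, and no new bond forms between atoms that were apart. In the same step, N3-C5 rises to a double bond.

What does the reactant look like? It is a three-membered ring of one nitrogen and two carbons. The nitrogen of that ring is N3, and it bears a benzene ring with a chlorine on the carbon next to the point of attachment. C5 is the methylene carbon of the ring and carries two hydrogens. C7 carries two methyl ester groups, so it has no hydrogen.

What is left of the ring in the product? The ring is gone, and the same three atoms now stand in an open chain. N3 is in the middle of that chain, with C5 at one end and C7 at the other. N3 keeps its aryl group, C7 keeps both ester groups, and C5 keeps its two hydrogens. Reactant and product are isomers: every atom of the one is found in the other.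

Where do the formal charges stand? The reactant as drawn has none. The product as drawn has a positive charge on N3 and a negative charge on C7, and these two cancel, so the molecule stays neutral overall. In the bookkeeping of the drawing, the electron pair of C7-C5 stays on C7, and the lone pair of N3 goes into the double bond to C5.

How high is the pass that leads from the closed ring to the open chain?

Energies are electronic, at B3LYP-D3(BJ)/def2-SVP; the barrier is counted from the minimum at the reactant end of the path; each number in a solvent rests on single points at the gas-phase geometries and is set against the gas phase; 0.5 kcal/mol or less counts as about the same. In the calculation, the ring opening has a barrier of 30.4 kcal/mol in the gas phase.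

In acetonitrile the conductor-like model lowers the barrier by 2.1 kcal/mol and SMD lowers it by 1.1 kcal/mol. In toluene the conductor-like model lowers the barrier by 1.0 kcal/mol and SMD lowers it by 0.7 kcal/mol. In the conductor-like model the barrier comes out 1.1 kcal/mol lower in acetonitrile than in toluene.

The charges are IAO charges. The labelled atoms are N3, C5 and C7, the atoms of the drawn ring, where C7-C5 breaks and N3-C5 rises to a double bond. At the transition state the labelled atoms bear 0.13 e less charge, signs aside, than at the reactant end of the path. Take 100 steps computed alike whose labelled atoms bear over 0.10 e less charge, signs aside, at the transition state: acetonitrile in the conductor-like model lowers the barrier in 31 of them, leaves it about the same in 35 and raises it in 34; this step is among the 31 with the lower barrier; in SMD acetonitrile lowers this step's barrier. B3LYP-D3(BJ)/def2-SVP puts this step's gas-phase barrier too low: on the same geometries ωB97M-V/def2-TZVP gives 37.7 kcal/mol.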